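Question: in `CC[S@@:4](=O)[O:7][CH2:6][C:2](Cl)=[CH2:3]>>CC[S:4](=O)([CH2:3][C:2](Cl)=[CH2:6])=[O:7]` and in its isobutyl counterpart `CC(C)C[S@@:4](=O)[O:7][CH2:6][C:2](Cl)=[CH2:3]>>CC(C)C[S:4](=O)([CH2:3][C:2](Cl)=[CH2:6])=[O:7]`, what does changing the group on S4 from isobutyl to ethyl do to the barrier and to the transition state?

Answer: C3-S4 forms and C6-O7 breaks, in the same step. In the reactant S4 is bound to O7, and O7 to the methylene carbon C6. C6 is joined to C2, which bears the chlorine and a double bond to the terminal methylene carbon C3. In the product S4 is bound to C3 and carries two doubly bound oxygens, O7 among them. As drawn, C3-C2 drops to a single bond, while C2-C6 rises to a double bond and O7-S4 rises to a double bond. At the transition state the reacting atoms form a ring of five atoms: C2, C3, S4, O7 and C6.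

The one change is the group on S4, an atom that gains a bond in this step. In both members a methylene carbon is attached to S4. The difference begins at the next carbon: in the ethyl member it is a methyl end, and in the isobutyl member it carries two methyl groups. What does this change do to the barrier? And what happens at the bonds that form and break?

For the energies, unless the sentence names something else, read every energy as electronic energy at ωB97M-V/def2-TZVP on geometries from B3LYP-D3(BJ)/def2-SVP in the gas phase and every barrier as measured from the reactant at its lowest located minimum. The barrier is the quantity to settle at the start: in the calculation, from the isobutyl member to the ethyl member the barrier in electronic energy above the reactant at its lowest located minimum at ωB97M-V/def2-TZVP//B3LYP-D3(BJ)/def2-SVP in the gas phase goes down by 1.5 kcal/mol, from 38.1 kcal/mol to 36.6 kcal/mol.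

Now the two transition states. Here, by bond order is meant the Wiberg bond order in the IAO basis, by charge the IAO charge, at B3LYP-D3(BJ)/def2-SVP. The varied group stands on S4. The bond to ask about is C3-S4, then C6-O7, and with them the charges on the reacting atoms. Set side by side, the two members are about the same in the C3-S4 distance, the C6-O7 distance, the charge on C3, the charge on C6, the charge on O7 and the charge on S4, all at the transition state.

How do the two bonds stand within each member? In the optimised structures, at the transition state of the isobutyl member, C3-S4 is less advanced than C6-O7. Likewise, at the transition state of the ethyl member, C6-O7 is further along than C3-S4. Where on the path does the saddle point lie? Here the transition state is central in both members.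

Where does the step end? For the two products, the reaction energy in electronic energy between the reactant and the product, each at its lowest located minimum at ωB97M-V/def2-TZVP//B3LYP-D3(BJ)/def2-SVP in the gas phase for the ethyl member, -11.4 kcal/mol, is lower than that for the isobutyl member, -10.2 kcal/mol.

A second pair of barriers completes the comparison: the barrier in electronic energy above the reactant at its lowest located minimum at B3LYP-D3(BJ)/def2-SVP in the gas phase for the isobutyl member, 37.4 kcal/mol, and that for the ethyl member, 36.5 kcal/mol, are about the same.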